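In `C[Si](C)(C)O[C@@H:8]1[CH:4]=[CH:6][CH:9]=[CH:5]C1` the reacting atoms all belong to one six-membered ring. C8 carries the migrating hydrogen H8 and the trimethylsilyloxy group, and it is joined to C4, one end of the diene unit that runs through C6 and C9 to C5. In the product `C[Si](C)(C)O[C:8]1=[CH:4][CH:6]=[CH:9][CH2:5]C1` the hydrogen sits on C5. The H8-C8 bond breaks and the H8-C5 bond forms. C8-C4 rises to a double bond and C6-C9 rises to a double bond. C4-C6 drops to a single bond and C9-C5 drops to a single bond. The silyloxy group, which began on a saturated carbon, ends on a doubly bonded carbon at the end of the diene.

The forecaster reasoned that the oxygen lone pair would be conjugated with the diene only in the product. It reasoned that this should make the product the more stable isomer, and that the gain should stay small since framework and number of double bonds are unchanged. For the barrier, the forecaster thought the shift in the parent ring to be demanding, since the ring would keep the two termini apart. The forecaster argued that the oxygen on C8 should weaken the breaking bond to hydrogen, and that the developing delocalisation should stabilise the transition structure somewhat. The barrier was therefore expected to lie a little below that of the unsubstituted case.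

Before any energy, the convention: the level is ωB97M-V/def2-TZVP//B3LYP-D3(BJ)/def2-SVP in the gas phase and the energies are given in electronic energy, unless something else is named; a barrier is counted from the reactant at its lowest located minimum. For the saddle point the calculation gives a barrier of 41.0 kcal/mol in electronic energy above the reactant at its lowest located minimum at ωB97M-V/def2-TZVP//B3LYP-D3(BJ)/def2-SVP in the gas phase. The blind forecast of 37.0 kcal/mol for the barrier in electronic energy above the reactant at its lowest located minimum at ωB97M-V/def2-TZVP//B3LYP-D3(BJ)/def2-SVP in the gas phase lies 4.0 kcal/mol under the calculated value. The two sides of the step are separated by a -5.6 kcal/mol reaction energy in electronic energy between the separate, relaxed molecules of the two sides at ωB97M-V/def2-TZVP//B3LYP-D3(BJ)/def2-SVP in the gas phase. On this quantity, the blind forecast of -5.0 kcal/mol for the reaction energy in electronic energy between the separate, relaxed molecules of the two sides at ωB97M-V/def2-TZVP//B3LYP-D3(BJ)/def2-SVP in the gas phase lies 0.6 kcal/mol over the calculated value and counts as a hit.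

The same geometries can be evaluated at other levels: the barrier in electronic energy above the reactant at its lowest located minimum in the gas phase, always with the saddle point and the minima on both sides as optimised at B3LYP-D3(BJ)/def2-SVP, comes to 37.7 kcal/mol at B3LYP-D3(BJ)/def2-SVP, 35.7 kcal/mol at PBE0-D3(BJ)/def2-SVP, 41.1 kcal/mol at ωB97X-D/def2-TZVP and 41.0 kcal/mol at ωB97M-V/def2-TZVP. Taken against the level of the geometry, set against B3LYP-D3(BJ)/def2-SVP, PBE0-D3(BJ)/def2-SVP//B3LYP-D3(BJ)/def2-SVP lowers the barrier, counted from the reactant at its lowest located minimum, by 2.0 kcal/mol, both in electronic energy in the gas phase. Likewise, set against B3LYP-D3(BJ)/def2-SVP, ωB97X-D/def2-TZVP//B3LYP-D3(BJ)/def2-SVP raises the barrier, counted from the reactant at its lowest located minimum, by 3.5 kcal/mol, both in electronic energy in the gas phase. As to the medium, going from the gas phase to a conductor-like polarizable continuum model of toluene at B3LYP-D3(BJ)/def2-SVP, in electronic energy, moves the barrier, counted from the reactant at its lowest located minimum, by 0.2 kcal/mol, which counts as about the same. Finally, going from the gas phase to a conductor-like polarizable continuum model of acetonitrile at B3LYP-D3(BJ)/def2-SVP, in electronic energy, moves the barrier, counted from the reactant at its lowest located minimum, by 0.3 kcal/mol, which counts as about the same.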